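Start with what is drawn. One partner is `[H]/N=C(\C)O`, labelled `[H]/[N:2]=[C:6](\C)O`: N2 is doubly bonded to C6, and C6 also carries a methyl group and a hydroxyl group. The other partner is `CCNO`, labelled `CC[NH:7][OH:3]`: N7 bears an ethyl group, the hydrogen H7 and the oxygen O3, and O3 bears the hydrogen H3. The products are `CC[N:7]=[O:3]` and `C[CH:6]([NH2:2])O`. Two hydrogens change hands. The bond H7-N7 breaks and C6-H7 forms. The bond H3-O3 breaks and N2-H3 forms. In the drawings N7-O3 rises to a double bond and C6-N2 drops to a single bond. The six reacting atoms make up a ring of six at the transition state.

What would one expect from these drawings alone? The forecaster reasoned that H3 would travel as a proton and H7 as a hydride. It thought the proton move to N2 should be the easy part, so that it would be largely over when the carbon takes up H7. The forecaster argued that the hydroxyl group on C6 should make this carbon a reluctant acceptor, and that the nitroso product should be a costly thing to make. From this the forecaster concluded that the path would pass over one transition state yet run in two stages, proton and then hydride. The forecaster judged that the transition state would be central, with one transfer almost finished and the other at its midpoint. For the height, the forecaster expected a demanding cyclic transfer with a weak push from the product side.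

Now along the computed path. Two conventions come first: bond orders are Wiberg bond orders in the IAO basis and charges are IAO charges, and energies are given in electronic energy at B3LYP-D3(BJ)/def2-SVP in the gas phase, unless something else is named, and a barrier is counted from the complex of the two partners.

On the way up, the thing to look at is where each of the two hydrogens sits between its old and its new partner: at 26% of the stretch of the path in which the bonds change the electronic energy at B3LYP-D3(BJ)/def2-SVP in the gas phase is 36.4 kcal/mol above the complex of the two partners, with C6-H7 at 1.66 Å (bond order 0.15), N2-H3 at 1.15 Å (0.62), H7-N7 at 1.09 Å (0.76), H3-O3 at 1.44 Å (0.29). The sequence of the two bonds to nitrogen: the blind forecast that N2-H3 would change before H7-N7 along the path holds: along the path H7-N7 lags behind N2-H3. For the oxygen side of the H3 transfer, along the path N2-H3 and H3-O3 change together. As for the carbon end, along the path N2-H3 changes before C6-H7.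

Where is the top? In the calculation the transition state comes at 37% of the stretch of the path in which the bonds change. The blind forecast that the transition state would be central holds: judged by how far the bond changes have come, the transition state is central. On the shape of the profile, the forecast that the path would run in two stages does not hold: the path has a single stage.

How high is it? The path's summit corresponds to a 38.5 kcal/mol barrier in electronic energy above the complex of the two partners at B3LYP-D3(BJ)/def2-SVP in the gas phase. A single-point energy on the same geometry yields a 49.0 kcal/mol barrier in electronic energy above the complex of the two partners at ωB97M-V/def2-TZVP//B3LYP-D3(BJ)/def2-SVP in the gas phase. Regarding the height, the blind forecast of 30.0 kcal/mol for the barrier in electronic energy above the complex of the two partners at B3LYP-D3(BJ)/def2-SVP in the gas phase came out 8.5 kcal/mol too low.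

What remains is the product end, where the question is how the four bonds to hydrogen stand once both hydrogens have arrived, and what the energy is there: at 98% of the stretch of the path in which the bonds change the electronic energy at B3LYP-D3(BJ)/def2-SVP in the gas phase is 24.3 kcal/mol above the complex of the two partners, with C6-H7 at 1.12 Å (bond order 0.83), N2-H3 at 1.02 Å (0.89), H7-N7 at 1.79 Å (0.09), H3-O3 at 2.02 Å (0.03).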